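`COC(=O)C[N+:1](=[CH2:4])[O-:7].FC(F)[C:6]#[CH:9]>>COC(=O)C[N:1]1[CH2:4][C:6](C(F)F)=[CH:9][O:7]1`

`COC(=O)C[N+:1](=[CH2:4])[O-:7].N#CC[C:6]#[CH:9]>>COC(=O)C[N:1]1[CH2:4][C:6](CC#N)=[CH:9][O:7]1`

As drawn, from left to right, either reaction is a 1,3-dipolar cycloaddition of a nitrone to an alkyne.

The single change between the two structures lies on C6 of the alkyne: the difluoromethyl member carries there a carbon bearing two fluorine atoms and one hydrogen, and the cyanomethyl member a methylene carbon bearing a cyano group. That group is attached directly to C6, an atom that gains a bond in the reaction. The nitrone is the same molecule in both members. Its nitrogen N1 carries a positive formal charge and has three neighbours: the methylene carbon C4, joined by a double bond; the negatively charged oxygen O7; and the methylene carbon of an arm ending in a methyl ester. The alkyne in each member is terminal: C6 is triple-bonded to C9, which bears one hydrogen. In both reactions two bonds form, C4-C6 and O7-C9, and no atom loses a neighbour. C4-N1 drops to a single bond, and C6-C9 goes from triple to double. Each product is a neutral five-membered ring of N1, C4, C6, C9 and O7, with a double bond between C6 and C9, C4 as a ring methylene, and the ester arm still on N1.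

No lower barrier is named where the two lie within 1.0 kcal/mol; all barriers here are electronic energies from one level, B3LYP-D3(BJ)/def2-SVP; each structure is the one optimised in the gas phase, with the solvent model added by a single-point calculation; the zero of both barriers is the separated molecules.

For the difluoromethyl member the barrier in the gas phase is 2.4 kcal/mol, for the cyanomethyl member it is 3.3 kcal/mol: 0.9 kcal/mol apart, and so too close to call.

In a conductor-like polarizable continuum model of toluene the barrier is 4.9 kcal/mol for the difluoromethyl member and 6.0 kcal/mol for the cyanomethyl member; the gap is 1.1 kcal/mol, and the lower barrier is the difluoromethyl member's.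

The barriers move by +2.5 kcal/mol for the difluoromethyl member and by +2.7 kcal/mol for the cyanomethyl member between the gas phase and the conductor-like model of toluene; taken as the cyanomethyl member's barrier less the difluoromethyl member's, the gap is +0.9 kcal/mol in the gas phase and +1.1 kcal/mol in the conductor-like model of toluene, a move of 0.2 kcal/mol.

Over 266 counted pairs, made of 274 reactions of this class, by size, the median move is 2.2 kcal/mol for a barrier and 0.2 kcal/mol for a gap, and eight gaps of ten move by 0.4 kcal/mol or less; where the gap is called in the gas phase, in 183 pairs, the order holds in the conductor-like model of toluene in 173, turns in none and is too close to call in 10; the count takes in this pair too.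

Turning to a further pair of the class, take the gap in the gas phase as the estimate of the gap in the conductor-like model of toluene, usually to within 0.4 kcal/mol; against a gap's 0.2 kcal/mol, a barrier's own median move is 2.2 kcal/mol: twice as much or more; how true the continuum model is lies outside these numbers.

With 0.2 kcal/mol, the move of this pair's gap lies within the allowance of 0.4 kcal/mol; the order of the two is too close to call in the gas phase and called in the conductor-like model of toluene, with the difluoromethyl member the lower.

How often such an estimate holds was counted on some computed cases of the class; for further cases it may hold less often.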